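Two bonds matter in `c1c(ccc(OC(F)(F)F)c1)C(NNC(=O)c1[c:3](cccn1)[O-:9])=O.[CH3:4][Br:5]>>[c:3]1(c(C(=O)NNC(=O)c2ccc(OC(F)(F)F)cc2)nccc1)[O:9][CH3:4].[Br-:5]`: O9-C4 forms and C4-Br5 breaks. In kind, the step is a displacement of halide from an alkyl halide by an aryloxide. Now I read the neighbours of the reacting atoms. O9 carries the formal negative charge and is bonded to C3. C3 belongs to a six-membered ring with one nitrogen. The ring carbon next to C3 carries a carbonyl group. That carbonyl opens a chain with two linked nitrogens, and a second carbonyl closes it. Behind that comes a benzene ring with a trifluoromethoxy group. C4 is a methyl carbon: three hydrogens and Br5 are its neighbours. On the right of the arrow, O9 is bonded to both C3 and C4, and Br5 stands alone as bromide. The formal negative charge has moved from O9 to Br5. That much the drawing gives me.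

So I list what it leaves open. How long are the two reacting bonds at the saddle point? What angle do O9, C4 and Br5 make there? How far has each bond changed? Which partner gives up charge? How high is the barrier?

I take the lengths now. For the bond that breaks, I note C4-Br5 at 1.96 Å at the path's reactant end. For the bond that forms, I note O9-C4 of length 1.43 Å at the path's product end. I need the middle picture next. It has 2.01 Å for O9-C4 and 2.36 Å for C4-Br5 in the transition state. The same structure has O9-C4-Br5 at 177° in the transition state.

On to how far each bond has changed. For this I note that bond orders (Wiberg) and charges were taken from GFN2-xTB. I find a bond order of 0.33 for O9-C4 at the saddle beside a bond order of 0.58 for C4-Br5. C3-O9 is drawn single on both sides, and the computation returns a bond order of 1.41 for C3-O9.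

Next, the charge. Which partner gives it? The substrate has given up charge at the transition state, and the bromomethane has taken up charge at the saddle point.

One question remains, the height. The origin of both energies and geometries is a neural network potential, OrbMol v2. For the energy, barriers start from the complex of the two partners, as gas-phase free energy (298 K and 1 atm, low modes treated after Grimme), unless said otherwise. The calculation gives a barrier that comes to 17.1 kcal/mol. The path was followed from a single initial conformer. The potential was trained to match ωB97M-V/def2-TZVPD.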